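What does the silyl group do in this molecule, and how high is the barrier for it?

Take the reaction as drawn, `FC(F)(F)c1ccc([C:4](=[O:8])/[CH:1]=[C:5](/C(F)(F)F)[O:7][SiH3:2])cc1>>FC(F)(F)c1ccc(/[C:4]([O:8][SiH3:2])=[CH:1]/[C:5](C(F)(F)F)=[O:7])cc1`, and start with the groups around the reacting atoms. As drawn, from left to right, this step is a 1,5-shift of a silyl group between the two oxygens of a silyl enol ether of a 1,3-dicarbonyl compound.

C4 carries a phenyl ring, and that ring bears a trifluoromethyl group para to C4. C5 carries a second trifluoromethyl group. C1 stands between C4 and C5 and carries one hydrogen. Si2 carries three hydrogens, and in the reactant its fourth bond goes to O7.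

Now read the reactant along its backbone, which runs O8, C4, C1, C5, O7. C4 is a ketone carbon, double-bonded to O8. C1 and C5 are joined by a double bond. O7 is singly bonded to C5 and holds the silyl group, while O8 holds no silicon at all.

At silicon, one bond forms and one breaks: O8-Si2 forms and O7-Si2 breaks. The four bonds of the backbone each change their order. C4-C1 rises to a double bond, and C5-O7 rises to a double bond. O8-C4 drops to a single bond, and C1-C5 drops to a single bond. No carbon-carbon bond forms or breaks, no bond to either trifluoromethyl group changes, and the three hydrogens stay on Si2.

What is new in the product is the silyl group on O8, with C4 double-bonded to C1, and a ketone at C5, where O7 is now the carbonyl oxygen next to the trifluoromethyl group.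

Both barriers are electronic energies in the gas phase, counted from the reactant at its lowest located minimum, on geometries from B3LYP-D3(BJ)/def2-SVP. Between B3LYP-D3(BJ)/def2-SVP and ωB97M-V/def2-TZVP this step's barrier moves by +0.6 kcal/mol: from 6.4 kcal/mol to 7.0 kcal/mol. That move has a median of +0.1 kcal/mol in its class (96 steps computed alike) and runs from -0.4 kcal/mol to +0.6 kcal/mol in eight of ten: this step lies at the upper edge of that span. The class's median move, +0.1 kcal/mol, is small: what counts on a next step of this class computed alike is the allowance: the barrier at B3LYP-D3(BJ)/def2-SVP with the median added came within 0.5 kcal/mol of the barrier at ωB97M-V/def2-TZVP in eight of ten or more of these steps. On this step itself 6.4 kcal/mol with the median added gives 6.5 kcal/mol, 0.5 kcal/mol from the 7.0 kcal/mol at ωB97M-V/def2-TZVP: within that allowance; without the median added the miss is 0.6 kcal/mol; this step is one of the 96 steps counted.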